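How do the two ways of turning this alkyne over this nitrogen chain compare?

Start with what the drawings show. The chain `CC(=O)[N-:5]/[N+:9](C)=[N:4]/C` has three nitrogens in a row. N5 at one end carries the acetyl group and the formal negative charge. N9 in the middle carries a methyl group and the formal positive charge. N4 at the other end carries a methyl group and is drawn with a double bond to N9. The partner `c1cncc([C:2]#[CH:7])c1` is a terminal alkyne: C2 bears the pyridine ring, and C7 bears a hydrogen.

Each end of the chain must find one alkyne carbon, and there are two ways to pair them. On path 1, N4-C7 and N5-C2 form, giving `CC(=O)[N:5]1[C:2](c2cccnc2)=[CH:7][N:4](C)[N:9]1C`. On path 2, N4-C2 and N5-C7 form, giving `CC(=O)[N:5]1[CH:7]=[C:2](c2cccnc2)[N:4](C)[N:9]1C`. Either way two bonds form and a five-membered ring closes, made of the three nitrogens and the two alkyne carbons. The pyridine ring ends up next to the acetylated N5 on path 1 and next to the methylated N4 on path 2.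

What might the structures alone lead one to think? The forecaster reasoned that N5 would be the more nucleophilic end of the chain, despite the pull of the acetyl group. The forecaster argued that the pyridine ring would polarize the triple bond and make C7 the better electrophilic site. It reasoned that the N5-C7 contact of path 2 would be the better matched one. The forecaster pictured the acetyl group and the pyridine ring being forced toward each other on path 1. On path 2 the acetyl group would sit over the bare C7 and the methyl on N4 over C2. The forecaster judged that the two arguments would reinforce each other. The forecaster expected that path 2 would have the lower barrier and committed to a size for the gap.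

Unless something else is named, an energy here is an electronic energy at ωB97M-V/def2-TZVP on geometries from B3LYP-D3(BJ)/def2-SVP in the gas phase, and a barrier is counted from the separated molecules. On the two barriers, the blind forecast that path 2 would have the lower barrier holds: the barrier in electronic energy above the separated molecules at ωB97M-V/def2-TZVP//B3LYP-D3(BJ)/def2-SVP in the gas phase on path 2, 10.7 kcal/mol, is lower than that on path 1, 14.5 kcal/mol. The blind forecast of 2.5 kcal/mol for the gap by which path 2 would lie below the other, both barriers taken in electronic energy above the separated molecules at ωB97M-V/def2-TZVP//B3LYP-D3(BJ)/def2-SVP in the gas phase, came out 1.3 kcal/mol too small, which counts as a hit. Path 2 is favoured over path 1, of the paths computed, and the barrier in electronic energy above the separated molecules at ωB97M-V/def2-TZVP//B3LYP-D3(BJ)/def2-SVP in the gas phase of path 2 lies 3.8 kcal/mol below that of path 1.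

Now look at the saddle points themselves. Each has its reacting atoms in a ring of five atoms. By bond order is meant the Wiberg bond order in the IAO basis, by charge the IAO charge, at B3LYP-D3(BJ)/def2-SVP. Path 1 shows 1.95 Å for N4-C7 and 2.45 Å for N5-C2 at the transition state of path 1, and N4-C7 is further along than N5-C2 at the transition state of path 1. Path 2 shows 2.27 Å for N4-C2 and 2.05 Å for N5-C7 at the transition state of path 2. The transition state is early in both paths.

Next come the charges on the two ends of the chain: the charge on N5 at the transition state of path 1, -0.27 e, and that at the transition state of path 2, -0.26 e, are about the same, while the charge on N4 at the transition state of path 1, -0.15 e, is more positive than that at the transition state of path 2, -0.18 e. The alkyne carbons of path 1 carry a charge of -0.17 e on C7 at the transition state of path 1 and a charge of -0.03 e on C2. Those of path 2 carry a charge of -0.18 e on C7 at the transition state of path 2 and a charge of -0.05 e on C2.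

Beyond the transition states lie the two closed rings, and the reaction energy in electronic energy between the separate, relaxed molecules of the two sides at ωB97M-V/def2-TZVP//B3LYP-D3(BJ)/def2-SVP in the gas phase on path 1, -64.2 kcal/mol, is higher than that on path 2, -66.6 kcal/mol. A second pair of barriers stands beside the first: the barrier in electronic energy above the separated molecules at B3LYP-D3(BJ)/def2-SVP in the gas phase on path 2, 4.5 kcal/mol, is lower than that on path 1, 5.9 kcal/mol.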